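On seeing `Clc1ccc([C@@H:2]([O:1][CH:4]=[CH2:9])[CH:8]=[CH2:7])cc1`, the forecaster thought of a single cyclic rearrangement of the two three-atom arms. What can be read off the drawing comes before anything else. O1 is bonded to C2 on one side and to C4 on the other. C2 carries the chlorophenyl ring and the vinyl arm that ends at C7, and C4 carries the terminal carbon C9. To reach `Clc1ccc(/[CH:2]=[CH:8]\[CH2:7][CH2:9][CH:4]=[O:1])cc1`, O1-C2 breaks and C9-C7 forms. C4-O1 rises to a double bond, and C2-C8 rises to a double bond. C9-C4 drops to a single bond, and C8-C7 drops to a single bond. The reacting atoms form a ring of six atoms at the transition state, in a chair shape.

What would a reader without a computer make of the aryl group? The forecaster reasoned that an aryl group on C2 should stabilise the positive and radical character arising there as the oxygen departs. It reasoned that the breaking of the carbon-oxygen bond would therefore run on further, and that the barrier should sit below that of the unsubstituted parent. The chlorine was expected to blunt this help slightly. The forecaster thought that a cis alkene would require a pseudoaxial aryl group, and that this would add a small amount back to the barrier. For the geometry, the forecaster pictured a forming carbon-carbon bond that would still be long and a carbon-oxygen bond that would be stretched past its normal length. The forecaster judged that making and breaking would each stand near the middle of their course, and that the transition state would thus be central.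

What has to be known to test this? Geometry comes to hand before any energy. The optimised structures have O1-C2 measuring 1.43 Å at the reactant end of the path, and the saddle point has O1-C2 measuring 1.95 Å at the transition state. On this distance, the forecast of 2.05 Å for O1-C2 came out 0.10 Å too long, which counts as a hit. How close have the two carbon ends come? The same saddle point shows C9-C7 measuring 2.44 Å, against C9-C7 measuring 1.55 Å at the product end of the path. The blind forecast of 2.28 Å for C9-C7 at the transition state came out 0.16 Å too short.

How high is the climb? A convention is needed here: energies are given in electronic energy at B3LYP-D3(BJ)/def2-TZVP//B3LYP-D3(BJ)/def2-SVP in the gas phase, unless something else is named, and a barrier is counted from the reactant at its lowest located minimum. The calculation gives a barrier in electronic energy above the reactant at its lowest located minimum at B3LYP-D3(BJ)/def2-TZVP//B3LYP-D3(BJ)/def2-SVP in the gas phase that comes to 24.1 kcal/mol. As to the height, the blind forecast of 25.0 kcal/mol for the barrier in electronic energy above the reactant at its lowest located minimum at B3LYP-D3(BJ)/def2-TZVP//B3LYP-D3(BJ)/def2-SVP in the gas phase came out 0.9 kcal/mol too high, which counts as a hit.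

Where along the path does the saddle point lie? Lengths alone leave that open, and bond orders are the next thing to ask for; the bond orders are of Wiberg's kind, in the IAO basis and the charges are IAO charges, at B3LYP-D3(BJ)/def2-SVP. By that count, O1-C2 has made 57% of its change in bond order at the transition state, and C9-C7 has made 27% of its change in bond order. The making of C9-C7 is thus less far along than the forecaster guessed in placing it near the middle of its course. Over both bonds, the two forming and breaking bonds have made 42% of their change in bond order on average. Concerning the position, the blind forecast that the transition state would be central holds: the transition state is central.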